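`COC(=O)C[N+:1](=[CH2:9])[O-:6].c1cc([C:8]#[CH:5])ccn1`

Start with the ring of five atoms in which the bonds change: C9, N1 and O6 from one partner, C8 and C5 from the other. You have the reaction in front of you, with those labels on the atoms: `COC(=O)C[N+:1](=[CH2:9])[O-:6].c1cc([C:8]#[CH:5])ccn1>>COC(=O)C[N:1]1[CH2:9][C:8](c2ccncc2)=[CH:5][O:6]1`. The step drawn here, read from left to right, is a 1,3-dipolar cycloaddition of a nitrone to an alkyne.

Take the left-hand partner. N1 carries a formal positive charge and O6 a formal negative one. N1 is doubly bonded to C9, the methylene end, and singly bonded to O6, and it also holds a second methylene group that leads to the methyl ester. Nothing in that side chain changes in the drawing. Now the right-hand partner: C8 and C5 are joined by a triple bond, C8 carries the pyridine ring through the ring carbon opposite the nitrogen, and C5 is the terminal carbon with its one hydrogen.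

Now read across the arrow. You see two new bonds, C9-C8 and O6-C5, and they close a ring of five atoms. The formal charges are gone on the right. C9-N1 drops to a single bond, and C8-C5, a triple bond on the left, is a double bond on the right. O6 is now bonded to both N1 and C5, and the pyridine ring stays on C8. That much the drawing tells you. The path itself is still open.

Two conventions come now. Throughout, unless something else is named, barriers are counted from the complex of the two partners and given in electronic energy, in the gas phase, at B3LYP-D3(BJ)/def2-SVP. Also, by bond order is meant the Wiberg bond order in the IAO basis, by charge the IAO charge.

Follow the path from the reactant end, and keep your eye on the two gaps, C9 to C8 and O6 to C5. 26% into the stretch of the path in which the bonds change, the electronic energy at B3LYP-D3(BJ)/def2-SVP in the gas phase stands at 12.5 kcal/mol above the complex of the two partners; C9-C8 is 2.45 Å long (bond order 0.16), O6-C5 is 2.16 Å long (0.21).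

Where, then, does the transition state lie? 40% of the stretch of the path in which the bonds change lies before the transition state.

How high is it? The calculation finds a barrier of 14.4 kcal/mol at B3LYP-D3(BJ)/def2-SVP in the gas phase, in electronic energy, above the complex of the two partners. Beside it stands a barrier of 17.0 kcal/mol at ωB97M-V/def2-TZVP//B3LYP-D3(BJ)/def2-SVP in the gas phase, in electronic energy, above the complex of the two partners.

How far have the two forming bonds come at that saddle point? At the transition state the two forming bonds stand, on average, at 30% of their change in bond order; under 40% counts as early and over 60% as late, so it is early; the per cent of the stretch measures something else, the place on the way.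

Which of the two, C9-C8 or O6-C5, has come further there? At the transition state, O6-C5 and C9-C8 are about equally far along.

And over the whole path, do they change one after the other? Along the path O6-C5 and C9-C8 change together.

Go on past the saddle point and return to C9, C8, O6 and C5. 51% into the stretch of the path in which the bonds change, the electronic energy at B3LYP-D3(BJ)/def2-SVP in the gas phase stands at 12.2 kcal/mol above the complex of the two partners; C9-C8 is 2.14 Å long (bond order 0.45), O6-C5 is 1.90 Å long (0.52).

Note that at 51% of that stretch the path is not yet at its end: the energy there lies 57.0 kcal/mol above the minimum at the product end of the path. The calculation gives a -44.8 kcal/mol reaction energy at B3LYP-D3(BJ)/def2-SVP in the gas phase, in electronic energy, between the minima at the two ends of the path.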